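`Fc1cccc([C:4]([CH:5]=[C:7]=[O:6])=[O:3])c1.C[C:10]#[CH:1]>>C[c:10]1[o:3][c:4](-c2cccc(F)c2)[cH:5][c:7](=[O:6])[cH:1]1`

`Fc1cccc([C:4]([CH:5]=[C:7]=[O:6])=[O:3])c1.CO[C:10]#[CH:1]>>CO[c:10]1[o:3][c:4](-c2cccc(F)c2)[cH:5][c:7](=[O:6])[cH:1]1`

Each of the two reactions drawn here, read from left to right, is a [4+2] cycloaddition of an alpha-oxoketene with an alkyne to a 4H-pyran-4-one.

A single group separates the two drawings: the methyl member carries a methyl group on C10 of the alkyne, and the methoxy member carries a methoxy group on C10, bound through its oxygen. The other partner is identical in both reactions. In this alpha-oxoketene, the ketene carbon C7 is double-bonded to O6 and to C5. C5 bears one hydrogen and is joined to C4, a ketone carbon whose oxygen is O3. C4 also bears a phenyl ring with a fluorine in the meta position. The alkyne is terminal in both members: C1 bears a hydrogen and is triply bonded to C10.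

In both reactions two bonds form, O3-C10 and C7-C1, and no bond breaks. As drawn, C4-C5 rises to a double bond, while O3-C4 and C5-C7 each drop to a single bond. C10-C1 passes from a triple to a double bond. The changed group stands directly on C10, an atom of the new bond to O3.

Each product holds a six-membered ring with one ring oxygen. In the product of the methyl member, the methyl group stands on C10, next to the ring oxygen O3; in that of the methoxy member, the methoxy group stands on C10. In both products C4 bears the fluorophenyl ring, and C7 is a ketone carbon with O6 as its oxygen.

Two barriers that lie 1.0 kcal/mol or less apart count as too close to call; either member's barrier starts from the separated molecules; the kind of energy and the medium stay the same throughout: electronic energy, in the gas phase; the geometries come from B3LYP-D3(BJ)/def2-SVP for both levels.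

For the methyl member the barrier at B3LYP-D3(BJ)/def2-SVP is 11.9 kcal/mol, for the methoxy member it is 2.8 kcal/mol: the methoxy member has the lower one, by 9.1 kcal/mol.

The methyl member's barrier stands at 19.4 kcal/mol and the methoxy member's at 9.2 kcal/mol at ωB97M-V/def2-TZVP: the methoxy member has the lower one, by 10.2 kcal/mol.

The barriers move by +7.5 kcal/mol for the methyl member and by +6.4 kcal/mol for the methoxy member between B3LYP-D3(BJ)/def2-SVP and ωB97M-V/def2-TZVP; taken as the methoxy member's barrier less the methyl member's, the gap is -9.1 kcal/mol at B3LYP-D3(BJ)/def2-SVP and -10.2 kcal/mol at ωB97M-V/def2-TZVP, a move of 1.1 kcal/mol.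

Taking the counted pairs of the class together, 299 pairs of 216 reactions, the sizes of the moves have these medians: 7.6 kcal/mol for a barrier, 0.5 kcal/mol for a gap; for eight of ten gaps the move is 0.9 kcal/mol or less; 196 of the pairs have a gap that is called at B3LYP-D3(BJ)/def2-SVP: at ωB97M-V/def2-TZVP the order is kept in 168 of these, turned round in none and too close to call in 28; the count holds this pair too.

As for a further pair of this class, the gap at B3LYP-D3(BJ)/def2-SVP carries over to ωB97M-V/def2-TZVP as it is, within 0.9 kcal/mol in eight cases of ten; against a gap's 0.5 kcal/mol, a barrier's own median move is 7.6 kcal/mol: twice as much or more; what is counted is how the change of level carries through a pair, not the error of either level.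

Here the gap moves by 1.1 kcal/mol and so lies beyond the 0.9 kcal/mol that eight of ten keep; the pair's order holds: the methoxy member has the lower barrier at B3LYP-D3(BJ)/def2-SVP and at ωB97M-V/def2-TZVP.

How often such an estimate holds was counted on some computed cases of the class; for further cases it may hold less often.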